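You asked: how high is the barrier for this step, and which of the several quoted figures is the barrier?

Start from the drawing: `C[C:5](=[O:6])[C@@H:9](c1cccnc1)[SiH3:1]>>C/[C:5]([O:6][SiH3:1])=[CH:9]/c1cccnc1`. On the left, C9 bears a hydrogen, a pyridyl ring and the silyl group with its silicon Si1. Its neighbour C5 bears a methyl group and the carbonyl oxygen O6. On the right, Si1 sits on O6, and the pyridyl ring stays on C9.

The step drawn here, read from left to right, is a 1,3-shift of a silyl group from carbon to oxygen.

Reading the two sides against each other, Si1-O6 forms, Si1-C9 breaks, C5-O6 drops to a single bond and C9-C5 rises to a double bond.

What would one expect from the structures alone? The forecaster pictured silicon bridging C9 and O6 at the transition state. It reasoned that silicon should tolerate such a geometry reasonably well. The forecaster expected the tight bridge and the stretched carbon-silicon bond to cost energy. It thought the pyridyl ring on C9 should trim the barrier a little by delocalizing charge. The forecaster reasoned that the new silicon-oxygen bond should be considerably stronger than the carbon-silicon bond lost. It expected this gain to outweigh trading the carbonyl double bond for a carbon-carbon double bond. It also expected conjugation of the new double bond with the pyridyl ring to stabilize the product further.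

Now to the height of the climb. Throughout, energies are given in electronic energy at ωB97M-V/def2-TZVP//B3LYP-D3(BJ)/def2-SVP in the gas phase, unless something else is named, and a barrier is counted from the reactant at its lowest located minimum. The silyl group has to cross a 29.0 kcal/mol barrier in electronic energy above the reactant at its lowest located minimum at ωB97M-V/def2-TZVP//B3LYP-D3(BJ)/def2-SVP in the gas phase. On that height, the blind forecast of 29.0 kcal/mol for the barrier in electronic energy above the reactant at its lowest located minimum at ωB97M-V/def2-TZVP//B3LYP-D3(BJ)/def2-SVP in the gas phase came out exactly right, which counts as a hit.

That is the first of several figures for one and the same saddle point, so let us go through them in turn. Zero-point energy is the vibrational energy that a molecule keeps even in its lowest state. With that term the step shows a 28.4 kcal/mol barrier in electronic energy with zero-point energy above the reactant at its lowest located minimum at ωB97M-V/def2-TZVP//B3LYP-D3(BJ)/def2-SVP in the gas phase. Seen as a shift, going from electronic energy to electronic energy with zero-point energy at B3LYP-D3(BJ)/def2-SVP in the gas phase moves the barrier, counted from the reactant at its lowest located minimum, by 0.6 kcal/mol, which counts as about the same.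

Next on the ladder comes a 28.0 kcal/mol barrier in enthalpy above the reactant at its lowest located minimum at ωB97M-V/def2-TZVP//B3LYP-D3(BJ)/def2-SVP in the gas phase. As a shift, going from electronic energy to enthalpy at B3LYP-D3(BJ)/def2-SVP in the gas phase moves the barrier, counted from the reactant at its lowest located minimum, by 1.0 kcal/mol, which counts as about the same.

Then the step shows a 28.9 kcal/mol barrier in free energy (harmonic, 1 atm) above the reactant at its lowest located minimum at ωB97M-V/def2-TZVP//B3LYP-D3(BJ)/def2-SVP in the gas phase. Here too there is a shift: going from electronic energy to free energy (harmonic, 1 atm) at B3LYP-D3(BJ)/def2-SVP in the gas phase moves the barrier, counted from the reactant at its lowest located minimum, by 0.1 kcal/mol, which counts as about the same.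

Changing the treatment of the low modes gives a 28.8 kcal/mol barrier in free energy (low modes after Grimme, 1 atm) above the reactant at its lowest located minimum at ωB97M-V/def2-TZVP//B3LYP-D3(BJ)/def2-SVP in the gas phase. Changing the standard state gives a 28.9 kcal/mol barrier in free energy (harmonic, 1 M) above the reactant at its lowest located minimum at ωB97M-V/def2-TZVP//B3LYP-D3(BJ)/def2-SVP in the gas phase. Both changes at once give a 28.8 kcal/mol barrier in free energy (low modes after Grimme, 1 M) above the reactant at its lowest located minimum at ωB97M-V/def2-TZVP//B3LYP-D3(BJ)/def2-SVP in the gas phase.

That leaves the question of where the step leads. The path closes with a reaction energy of -10.3 kcal/mol in electronic energy between the minima at the two ends of the path at ωB97M-V/def2-TZVP//B3LYP-D3(BJ)/def2-SVP in the gas phase. The same path also carries a reaction energy of -9.2 kcal/mol in electronic energy between the minima at the two ends of the path at B3LYP-D3(BJ)/def2-SVP in the gas phase. The step also has a reaction energy of -10.1 kcal/mol in electronic energy between the separate, relaxed molecules of the two sides at ωB97M-V/def2-TZVP//B3LYP-D3(BJ)/def2-SVP in the gas phase. The blind forecast of -12.0 kcal/mol for the reaction energy in electronic energy between the separate, relaxed molecules of the two sides at ωB97M-V/def2-TZVP//B3LYP-D3(BJ)/def2-SVP in the gas phase came out 1.9 kcal/mol too low, which counts as a hit.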